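Let us start with what is drawn on the board. The reactant is `C=C(C)[C:2](=O)[C:4](=[O:5])[NH:9]O`. C2 is a ketone carbon: on one side it carries the isopropenyl group, on the other it is bonded to C4. C4 is the amide carbonyl carbon, double-bonded to O5 and single-bonded to N9, and N9 carries one hydrogen and a hydroxyl group. We have two carbonyl carbons side by side, with the nitrogen sitting one atom away from C2.

Now the products: `[O+:5]#[C-:4]` and `C=C(C)[C:2](=O)[NH:9]O`. C4 and O5 leave as carbon monoxide, and what remains is the same chain with one carbon cut out of it. To get there, C2-C4 breaks and N9-C4 breaks, while N9-C2 forms. At the saddle point C2, C4 and N9 make up a three-membered ring of reacting atoms, and the C4-O5 bond, which also changes, lies outside that ring.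

The saddle point and the minima on both sides of it are optimised at B3LYP-D3(BJ)/def2-SVP, and the other levels we have are single points on those geometries. That leaves us with questions. How high is the barrier for squeezing C4 out between C2 and N9? What does each of the levels make of this same saddle point? And what does each say about the reaction energy?

Before any energy goes on the board, our convention: barriers are counted from the minimum at the reactant end of the path; unless something else is named they are given in electronic energy, in the gas phase, at B3LYP-D3(BJ)/def2-SVP.

For the climb to the three-membered arrangement we write that, with the saddle point and the minima on both sides kept as optimised at B3LYP-D3(BJ)/def2-SVP, the barrier in electronic energy above the minimum at the reactant end of the path in the gas phase comes to 70.1 kcal/mol at B3LYP-D3(BJ)/def2-SVP, 71.1 kcal/mol at B3LYP/def2-SVP and 69.2 kcal/mol at M06-2X/def2-TZVP.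

Next the two ends of the path. At the geometry's own level the calculation gives a 12.6 kcal/mol reaction energy in electronic energy between the minima at the two ends of the path at B3LYP-D3(BJ)/def2-SVP in the gas phase. Leaving out the dispersion term, we get a 13.1 kcal/mol reaction energy in electronic energy between the minima at the two ends of the path at B3LYP/def2-SVP//B3LYP-D3(BJ)/def2-SVP in the gas phase. The third level yields a 6.4 kcal/mol reaction energy in electronic energy between the minima at the two ends of the path at M06-2X/def2-TZVP//B3LYP-D3(BJ)/def2-SVP in the gas phase.

Back to the barrier, for the one shift we can put down against the geometry's own level: set against B3LYP-D3(BJ)/def2-SVP, M06-2X/def2-TZVP//B3LYP-D3(BJ)/def2-SVP moves the barrier, counted from the minimum at the reactant end of the path, by 0.9 kcal/mol, which counts as about the same, both in electronic energy in the gas phase.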